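Which bonds change in the step `[CH:5]#[N+:2][CH2-:3].COB(OC)/[CH:7]=[CH:8]/C>>COB(OC)[C@@H:7]1[CH:5]=[N:2][CH2:3][C@H:8]1C`, and how high is its barrier? The step drawn here, read from left to right, is a 1,3-dipolar cycloaddition of a nitrile ylide to an alkene. The two reacting carbons of the alkene `COB(OC)/[CH:7]=[CH:8]/C` each carry one hydrogen and one substituent: C7 bears a boron atom with two methoxy groups on it, and C8 bears a methyl group. These two substituents are drawn trans across the double bond between C7 and C8. The nitrile ylide `[CH:5]#[N+:2][CH2-:3]` carries nothing beyond hydrogen on its carbons: C5, the terminal methine carbon, has one hydrogen and a triple bond to N2, and C3, a methylene end, has two hydrogens and a single bond to N2. The drawing places a formal positive charge on N2 and a formal negative charge on C3. The chain of C5, N2 and C3 has a carbon at each end, and these two ends are the atoms of the ylide that take up new bonds. Two bonds form: C5-C7 joins the methine end of the ylide to the boron-bearing alkene carbon, and C3-C8 joins the methylene end to the methyl-bearing alkene carbon. C7-C8 drops to a single bond. No bond to boron forms or breaks, and its two oxygens keep their methyl groups. The product `COB(OC)[C@@H:7]1[CH:5]=[N:2][CH2:3][C@H:8]1C` holds a new five-membered ring and has no formal charges. In that ring C5 bears its hydrogen and a double bond to N2, C3 is a methylene group, C7 bears the boron group and one hydrogen, and C8 bears the methyl group and one hydrogen. The geometries come from B3LYP-D3(BJ)/def2-SVP; the barriers, electronic energies in the gas phase, count from the complex of the two partners. Counted from the separated molecules this step's barrier at B3LYP-D3(BJ)/def2-SVP is 1.3 kcal/mol: the two first bind to a complex 7.3 kcal/mol below them, and it is from that complex that the climb to the saddle point starts; so the barriers here count from it. One caution: in a basis of this size each partner borrows the other's basis functions once the two are close, which lowers the complex and the transition state by a few kcal/mol against the separated molecules (basis-set superposition). +0.3 kcal/mol: by so much this step's barrier moves from B3LYP-D3(BJ)/def2-SVP, 8.6 kcal/mol, to B3LYP-D3(BJ)/def2-TZVP, 8.9 kcal/mol. The class's own record, 193 steps computed alike: a median move of +0.3 kcal/mol, eight of ten from -0.3 kcal/mol to +0.7 kcal/mol: this step lies inside that span. A small median move, +0.3 kcal/mol: what counts on a next step of this class computed alike is the allowance, 0.6 kcal/mol around the barrier at B3LYP-D3(BJ)/def2-SVP with the median added: it held in eight of ten or more of these steps. On this step itself 8.6 kcal/mol with the median added gives 8.9 kcal/mol, 0.0 kcal/mol from the 8.9 kcal/mol at B3LYP-D3(BJ)/def2-TZVP: within that allowance; with nothing added the two barriers lie 0.3 kcal/mol apart; this step is one of the 193 steps counted.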